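`C/[N:6]=[N+:2](\C)[N-:9]c1cccc(Cl)c1.C[C:4]#[CH:7]`

Five atoms make up the ring in which the bonds change, N6, N2 and N9 of one molecule and C4 and C7 of the other, in this reaction: `C/[N:6]=[N+:2](\C)[N-:9]c1cccc(Cl)c1.C[C:4]#[CH:7]>>C[N:6]1[N:2](C)[N:9](c2cccc(Cl)c2)[C:4](C)=[CH:7]1`. Looking at it as a synthetic chemist would, I start with the nitrogen partner. It is an open chain of three nitrogens, neutral overall, with a plus charge on the middle atom N2 and a minus charge on the end atom N9. N6, at the other end of the chain, is double-bonded to N2. A methyl group sits on N6 and another on N2, while N9 carries a phenyl ring with a chlorine meta to the nitrogen. The other molecule is propyne: C4 carries a methyl group, C7 carries a hydrogen, and a triple bond joins the two carbons. N6-C7 forms at one end of the chain and N9-C4 forms at the other, and these two new bonds close the ring. No bond breaks. N6-N2 drops to a single bond, and C7-C4 drops to a double bond. What is new in the product is a neutral ring of five atoms, three nitrogens and two carbons, in which each nitrogen is uncharged and has three single bonds. The numbers of 47 reactions of our own computing, each, as drawn, a 1,3-dipolar cycloaddition of an azimine to an alkyne, stand together on a card (a summary in numbers, counted over reactions of one class) of this reaction's class; all of them pair an azimine that bears methyl groups on its middle nitrogen and one end nitrogen and a group on the other, with a terminal alkyne; the card takes, of each reaction, the path that bonds the substituted carbon of the alkyne to the end nitrogen of the dipole that bears no methyl group; each holds 15 to 19 non-hydrogen atoms in all. Measured from the separated molecules, every barrier here is an electronic energy at ωB97M-V/def2-TZVP//B3LYP-D3(BJ)/def2-SVP in the gas phase. The barriers on the card centre on a median of 15.1 kcal/mol and, for eight of ten, stay between 11.3 kcal/mol and 17.7 kcal/mol. As an estimate for a member left out, the median of the others has a mean absolute error of 2.4 kcal/mol; for 51% of the members it lies within two kcal/mol. Made without this reaction, the estimate is 15.0 kcal/mol. 16.2 kcal/mol is the barrier from this reaction's own calculation. That lies inside the span of the card's middle eight tenths. The estimate stands 1.2 kcal/mol too low, which is smaller than the 2.4 kcal/mol that the card errs by on the mean. At the saddle point, the card has N6-C7 between 1.96 Å and 2.06 Å in eight of ten reactions and estimates 2.02 Å; calculated: 2.00 Å; the card has N9-C4 between 2.24 Å and 2.46 Å in eight of ten reactions and estimates 2.33 Å; calculated: 2.24 Å. Of the two forming bonds, estimate and calculation have the same one as the longer: N9-C4.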